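`COC(=O)CC[C@@:5]1(F)[N:9]=[N:7]1`

Right, I read the drawing before anything else. C5 is the carbon to watch. It carries a fluorine atom and a chain of two methylene groups, and that chain ends in a methyl ester group. The ester group stands two methylene groups away from C5, so it touches no atom of the ring. C5 bears no hydrogen. It also sits in a three-membered ring with N9 and N7, and those two nitrogens are joined by a double bond.

Now the step as drawn: `COC(=O)CC[C@@:5]1(F)[N:9]=[N:7]1>>COC(=O)CC[C:5]F.[N:9]#[N:7]`.

I compare the two sides. C5-N9 breaks. C5-N7 breaks. Those are the two bonds that go. N9-N7 is drawn double on the left and triple on the right, and the two nitrogens leave as one molecule. C5 ends up with two bonds, one to fluorine and one to the chain.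

The step drawn here, read from left to right, is a loss of dinitrogen from a diazirine to a carbene.

The drawing gives me no height. How high is the saddle point between these two sides? How far does that height differ from one level to another? I settle the structures next. The saddle point and the minima on both sides were optimised at B3LYP-D3(BJ)/def2-SVP, and every other level here is a single point on those geometries.

I fix my reference now. Unless something else is named, barriers are counted from the reactant at its lowest located minimum and given in electronic energy, in the gas phase, at B3LYP-D3(BJ)/def2-SVP.

I want the shifts in hand ahead of the barriers, so I take the other levels in turn. I start with the second level: with B3LYP-D3(BJ)/def2-SVP as the reference, M06-2X/6-31G(d)//B3LYP-D3(BJ)/def2-SVP gives a barrier, counted from the reactant at its lowest located minimum, that is 4.9 kcal/mol higher, in electronic energy in the gas phase. I go on to the third: with B3LYP-D3(BJ)/def2-SVP as the reference, PBE0-D3(BJ)/def2-TZVP//B3LYP-D3(BJ)/def2-SVP gives a barrier, counted from the reactant at its lowest located minimum, that is 1.8 kcal/mol higher, in electronic energy in the gas phase.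

Now I commit to the barriers themselves, in that order. One set of structures, the saddle point and the minima on both sides as optimised at B3LYP-D3(BJ)/def2-SVP, gives a barrier in electronic energy above the reactant at its lowest located minimum in the gas phase of 35.5 kcal/mol at B3LYP-D3(BJ)/def2-SVP, 40.4 kcal/mol at M06-2X/6-31G(d) and 37.3 kcal/mol at PBE0-D3(BJ)/def2-TZVP.

One more question remains, and it concerns the two ends of the step. How much energy lies between the diazirine and its two separate products? I begin with a 13.4 kcal/mol reaction energy at B3LYP-D3(BJ)/def2-SVP in the gas phase, in electronic energy, between the separate, relaxed molecules of the two sides. Next comes a 15.7 kcal/mol reaction energy at M06-2X/6-31G(d)//B3LYP-D3(BJ)/def2-SVP in the gas phase, in electronic energy, between the separate, relaxed molecules of the two sides. Last comes a 16.8 kcal/mol reaction energy at PBE0-D3(BJ)/def2-TZVP//B3LYP-D3(BJ)/def2-SVP in the gas phase, in electronic energy, between the separate, relaxed molecules of the two sides. Outside that comparison, ωB97M-V/def2-TZVP, which benchmarks usually find more accurate, gives this step a reaction energy of +7.2 kcal/mol on the same geometries.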